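`C[C@H:6]1[CH:2]=[C:7](c2ccccc2)[CH2:5][O:1][C:3]1=O`

Two bonds break in every member of this series: C6-C3 and C5-O1. In the same step C6-C2 rises to a double bond, C7-C5 rises to a double bond, O1-C3 rises to a double bond, and C2-C7 drops to a single bond. The labelled reaction of the phenyl member is `C[C@H:6]1[CH:2]=[C:7](c2ccccc2)[CH2:5][O:1][C:3]1=O>>C/[CH:6]=[CH:2]\[C:7](c1ccccc1)=[CH2:5].O=[C:3]=[O:1]`. Each reactant is a ring of six atoms. Going round it, C6 carries the methyl group and is joined to C2, C2 and C7 share the double bond, C5 is a methylene carbon, O1 links C5 to C3, and C3 carries the carbonyl oxygen and closes the ring at C6.

The members differ only in the group on C7. C7 is bonded to C5, one end of the carbon-oxygen bond that breaks, and is separated by C2 from C6, one end of the carbon-carbon bond that breaks. In four members a carbon atom joins the group to C7: phenyl, tert-butyl, trifluoromethyl and acetyl, the last as `CC(=O)[C:7]1=[CH:2][C@H:6](C)[C:3](=O)[O:1][CH2:5]1`. In the trimethylsilyl member, `C[C@H:6]1[CH:2]=[C:7]([Si](C)(C)C)[CH2:5][O:1][C:3]1=O`, that atom is silicon. In the fluoro and chloro members, such as `C[C@H:6]1[CH:2]=[C:7](F)[CH2:5][O:1][C:3]1=O`, a halogen stands directly on C7.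

How high is the barrier for each group? Energies are given in electronic energy at ωB97M-V/def2-TZVP//B3LYP-D3(BJ)/def2-SVP in the gas phase, unless something else is named, and a barrier is counted from the reactant at its lowest located minimum. For the first two carbon-bound groups, the barrier in electronic energy above the reactant at its lowest located minimum at ωB97M-V/def2-TZVP//B3LYP-D3(BJ)/def2-SVP in the gas phase for the phenyl member, 52.1 kcal/mol, and that for the tert-butyl member, 52.3 kcal/mol, are about the same. The silicon group comes next, beside the third carbon-bound group: the barrier in electronic energy above the reactant at its lowest located minimum at ωB97M-V/def2-TZVP//B3LYP-D3(BJ)/def2-SVP in the gas phase for the trimethylsilyl member, 51.3 kcal/mol, is lower than that for the trifluoromethyl member, 52.5 kcal/mol. For the two halogens, the barrier in electronic energy above the reactant at its lowest located minimum at ωB97M-V/def2-TZVP//B3LYP-D3(BJ)/def2-SVP in the gas phase for the fluoro member, 52.8 kcal/mol, and that for the chloro member, 53.1 kcal/mol, are about the same. The acetyl group remains, with a barrier of 51.7 kcal/mol in electronic energy above the reactant at its lowest located minimum at ωB97M-V/def2-TZVP//B3LYP-D3(BJ)/def2-SVP in the gas phase for the acetyl member. The seven members span a range of 1.8 kcal/mol between the lowest and the highest value of the barrier in electronic energy above the reactant at its lowest located minimum at ωB97M-V/def2-TZVP//B3LYP-D3(BJ)/def2-SVP in the gas phase in the series.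

What does the whole step cost between the separate molecules? The calculation gives a reaction energy of -1.2 kcal/mol in electronic energy between the separate, relaxed molecules of the two sides at ωB97M-V/def2-TZVP//B3LYP-D3(BJ)/def2-SVP in the gas phase for the fluoro member. The other halogen comes with a reaction energy of 3.1 kcal/mol in electronic energy between the separate, relaxed molecules of the two sides at ωB97M-V/def2-TZVP//B3LYP-D3(BJ)/def2-SVP in the gas phase for the chloro member. The phenyl group comes with a reaction energy of 3.3 kcal/mol in electronic energy between the separate, relaxed molecules of the two sides at ωB97M-V/def2-TZVP//B3LYP-D3(BJ)/def2-SVP in the gas phase for the phenyl member.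

The saddle point itself is the next thing to examine. By bond order is meant the Wiberg bond order in the IAO basis, by charge the IAO charge, at B3LYP-D3(BJ)/def2-SVP. Where on the path does it stand? The transition state is central in all seven members. Which of the two breaking bonds has come further? The optimised structure of the phenyl case has 1.81 Å for C6-C3 and 2.16 Å for C5-O1 at the transition state of the phenyl member. C5-O1 is further along than C6-C3 at the transition state of the phenyl member. Among the halogens, the two bonds stand at 1.77 Å for C6-C3 and 2.15 Å for C5-O1 at the transition state of the fluoro member, and at the transition state of the fluoro member, C6-C3 is less advanced than C5-O1. The silicon group comes with 1.80 Å for C6-C3 and 2.19 Å for C5-O1 at the transition state of the trimethylsilyl member, and C5-O1 is further along than C6-C3 at the transition state of the trimethylsilyl member. The acetyl group comes with 1.85 Å for C6-C3 and 2.11 Å for C5-O1 at the transition state of the acetyl member, and at the transition state of the acetyl member, C5-O1 is further along than C6-C3.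

C5 is the ring atom bonded to both C7 and O1. How does its charge at the saddle point vary across the series? In rising order of the charge on C5 at the transition state: the fluoro member, -0.13 e; the chloro member, -0.10 e, and the tert-butyl member, -0.10 e, and the phenyl member, -0.09 e, and the acetyl member, -0.08 e, and the trifluoromethyl member, -0.08 e, and the trimethylsilyl member, -0.08 e, about the same.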